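Here is the problem we put on the board: `[H]/N=[CH:7]\[C:6](N)(N)[CH:2]=O>>N=[C:7]=[C:6](N)N.O=[CH2:2]`. How high is the barrier above the reactant, and where between the two sides does the transition state stand? We want the answer in the following convention. The RGD1 data set reports no path followed from this saddle point at a DFT level; it assigned the saddle point to this reaction with a trained classifier. The saddle point and the energies are the set's: electronic energies at B3LYP-D3/TZVP in the gas phase, each side as the set optimised it, each molecule on its own. Ours, at B3LYP-D3(BJ)/def2-SVP on the set's geometries, are the bond orders (Wiberg, IAO basis) and the IAO charges.

We read the structures. In the reactant, C6 bears two amino groups, the formyl carbon C2 and the imine carbon C7, and C7 bears H7. In the products, formaldehyde holds C2 and H7, and the other molecule keeps C6 and C7, drawn with a double bond between them. So C6-C2 breaks, C7-H7 breaks and C2-H7 forms. The reacting atoms C2, C6, C7 and H7 form a ring of four atoms at the transition state.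

Where does H7 sit between its two carbons? The optimised saddle point shows C2-H7 measuring 1.23 Å at the transition state and C7-H7 measuring 1.74 Å. How much of the carbon-carbon bond remains there? We find C6-C2 with a bond order of 0.74. How far has each bond come? On the hydrogen: C2-H7 stands at 71% of its change in bond order, and C7-H7 stands at 79% of its change in bond order. On the carbon skeleton: C6-C2 stands at 21% of its change in bond order. What does that mean for the position overall? The three forming and breaking bonds have made 57% of their change in bond order on average, and the saddle point is central.

How high is the climb? The calculation gives a barrier of 75.6 kcal/mol above the reactant. What does the fragmentation cost overall? It comes with a 36.4 kcal/mol reaction energy. For the way back we have a 39.2 kcal/mol reverse barrier above the separate products.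

The answer: a barrier of 75.6 kcal/mol above the reactant at B3LYP-D3/TZVP; a central transition state.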